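What sits on the reacting atoms? In the ylide `C/[N+:2]([CH2-:7])=[CH:3]/C#N`, C7 is a bare methylene end with the formal negative charge, N2 carries a methyl group and the formal positive charge, and C3 carries a cyano group. In the alkyne `C[C:5]#[C:4]C(F)(F)F`, C4 carries the trifluoromethyl group and C5 a methyl group.

Which bonds must change? C3-C4 forms and C7-C5 forms, so the drawn product `CC1=C(C(F)(F)F)[C@@H](C#N)N(C)C1` holds a five-membered ring. The cyano group and the trifluoromethyl group end up on neighbouring ring carbons.

How high should the climb be? The forecaster reasoned that the cyano group makes the ylide a stabilised and rather electron-poor dipole. It reasoned that the trifluoromethyl group leaves the alkyne electron-poor too, so that the two partners would be poorly paired. The forecaster argued that such ylides are reactive by nature all the same. Compression between the two neighbouring groups was expected to add a penalty, so the barrier should lie a little above that of a well-paired case.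

How much energy should be set free? The forecaster reasoned that a high-energy charged dipole and one pi bond of the alkyne would be traded for two sigma bonds and a stable ring. It expected the lost conjugation of the cyano group to trim the release somewhat.

Now an energy is needed, and with it a convention: the level is ωB97M-V/def2-TZVP//B3LYP-D3(BJ)/def2-SVP in the gas phase and the energies are given in electronic energy, unless something else is named; a barrier is counted from the complex of the two partners.

For the height of the saddle point, the blind forecast of 12.0 kcal/mol for the barrier in electronic energy above the complex of the two partners at ωB97M-V/def2-TZVP//B3LYP-D3(BJ)/def2-SVP in the gas phase came out 2.9 kcal/mol too high.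

The blind forecast of -52.0 kcal/mol for the reaction energy in electronic energy between the minima at the two ends of the path at ωB97M-V/def2-TZVP//B3LYP-D3(BJ)/def2-SVP in the gas phase came out 18.1 kcal/mol too high.

What do other levels make of the same geometries? Set side by side, the barrier in electronic energy above the complex of the two partners in the gas phase, always with the saddle point and the minima on both sides as optimised at B3LYP-D3(BJ)/def2-SVP, comes to 9.3 kcal/mol at B3LYP-D3(BJ)/def2-SVP, 9.3 kcal/mol at M06-2X/def2-TZVP, 7.9 kcal/mol at PBE0-D3(BJ)/def2-TZVP, 10.3 kcal/mol at ωB97X-D/6-311+G(d,p) and 9.1 kcal/mol at ωB97M-V/def2-TZVP.

Against the geometry's own level, in electronic energy in the gas phase, the change from B3LYP-D3(BJ)/def2-SVP to M06-2X/def2-TZVP//B3LYP-D3(BJ)/def2-SVP moves the barrier, counted from the complex of the two partners, by 0.0 kcal/mol, which counts as about the same. Next, in electronic energy in the gas phase, the change from B3LYP-D3(BJ)/def2-SVP to PBE0-D3(BJ)/def2-TZVP//B3LYP-D3(BJ)/def2-SVP lowers the barrier, counted from the complex of the two partners, by 1.4 kcal/mol. Then, in electronic energy in the gas phase, the change from B3LYP-D3(BJ)/def2-SVP to ωB97X-D/6-311+G(d,p)//B3LYP-D3(BJ)/def2-SVP moves the barrier, counted from the complex of the two partners, by 1.0 kcal/mol, which counts as about the same.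

What does a surrounding medium do? In the calculation, going from the gas phase to a conductor-like polarizable continuum model of acetonitrile at B3LYP-D3(BJ)/def2-SVP, in electronic energy, lowers the barrier, counted from the complex of the two partners, by 2.1 kcal/mol. With the other model of the same solvent, going from the gas phase to the SMD (solvation model based on density) continuum model of acetonitrile at B3LYP-D3(BJ)/def2-SVP, in electronic energy, lowers the barrier, counted from the complex of the two partners, by 1.6 kcal/mol. Finally, going from the gas phase to the SMD (solvation model based on density) continuum model of toluene at B3LYP-D3(BJ)/def2-SVP, in electronic energy, moves the barrier, counted from the complex of the two partners, by 0.3 kcal/mol, which counts as about the same.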